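The forecaster could see the structures, the bonds that change, the level and the medium; no number of the calculation was in its view. The reaction as drawn is `NC(=O)[C@@H]1C[C@@H:3]2[CH:7]=[N:2][C@H:1]1[N:9]=[N:8]2>>NC(=O)[C@@H]1C[CH:3]=[CH:7][N:2]=[CH:1]1.[N:8]#[N:9]`. The step drawn here, read from left to right, is a retro-Diels-Alder loss of dinitrogen from the bridged adduct of an azine and an alkene or allene.

In the reactant a six-membered ring runs from the carbon bearing the amide group through a methylene to C3, then on to C7, N2 and C1, and closes back on the amide-bearing carbon. C7 and N2 share a double bond. An azo bridge of two nitrogen atoms spans the ring: N8 is bonded to C3 and N9 to C1, and the two nitrogen atoms share a double bond. The drawing asks for two bonds to break, C3-N8 and N9-C1. On the product side C3-C7 rises to a double bond, C1-N2 rises to a double bond and N2-C7 drops to a single bond. N8-N9 rises to a triple bond and leaves as dinitrogen. The six-membered ring stays, with the methylene and the amide-bearing carbon still in it.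

From these structures the forecaster reasoned that the two carbon-nitrogen bonds would break in one concerted event. It reasoned that the electrons of those two bonds and of the imine pi bond would reorganize in one cycle. The forecaster judged that this help from the imine pi bond should keep the barrier beneath that of a purely saturated azo fragmentation. The two ends of the bridge were expected to differ. The forecaster argued, probably mistakenly, that the lone pair on N2 would donate into the vacancy developing at C1; that lone pair lies in the plane of the imine and is poorly aligned with the breaking N9-C1 bond. C3 was thought to have no such donor between its methylene and C7. The forecaster concluded that N9-C1 would be the longer bond at the transition state and that C3-N8 would trail it slightly. It reasoned that the very strong triple bond of dinitrogen and the gain in conjugation would make the step strongly exothermic. The forecaster concluded that the transition state should therefore come early.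

Now the energies of the step. Unless the sentence names something else, read every energy as electronic energy at ωB97M-V/def2-TZVP on geometries from B3LYP-D3(BJ)/def2-SVP in the gas phase and every barrier as measured from the reactant at its lowest located minimum. From one side of the drawing to the other, the calculation finds a -33.3 kcal/mol reaction energy in electronic energy between the separate, relaxed molecules of the two sides at ωB97M-V/def2-TZVP//B3LYP-D3(BJ)/def2-SVP in the gas phase. The climb to the saddle point comes out as a barrier of 11.8 kcal/mol in electronic energy above the reactant at its lowest located minimum at ωB97M-V/def2-TZVP//B3LYP-D3(BJ)/def2-SVP in the gas phase. The blind forecast of 26.0 kcal/mol for the barrier in electronic energy above the reactant at its lowest located minimum at ωB97M-V/def2-TZVP//B3LYP-D3(BJ)/def2-SVP in the gas phase came out 14.2 kcal/mol too high.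

The geometry of the bridge is the next question. The two bonds that hold it on the ring start out as C3-N8 measuring 1.51 Å at the reactant end of the path and N9-C1 measuring 1.51 Å. The saddle point shows C3-N8 measuring 1.85 Å at the transition state. The forecast of 2.05 Å for C3-N8 came out 0.20 Å too long. The other end of the bridge shows N9-C1 measuring 1.80 Å. The forecast of 2.20 Å for N9-C1 came out 0.40 Å too long. N9-C1 at the transition state, 1.80 Å, is shorter than C3-N8, 1.85 Å.

Lengths alone leave the rest of the electron reorganization open, and bond orders and charges speak to it. The bond orders are of Wiberg's kind, in the IAO basis and the charges are IAO charges, at B3LYP-D3(BJ)/def2-SVP. The bond order of C3-N8 at the transition state, 0.56, and that of N9-C1, 0.58, are about the same. Within the ring, the optimised structure has a bond order of 1.25 for C3-C7 at the transition state, a bond order of 1.28 for C1-N2 and a bond order of 1.58 for N2-C7. The departing pair of nitrogen atoms shows a bond order of 2.34 for N8-N9.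

Charges come next, each atom at the reactant end beside the same atom at the saddle point. The carbon next to the methylene pairs C3 with a charge of -0.08 e at the reactant end of the path with C3 with a charge of -0.10 e at the transition state. The carbon at the other end of the bridge pairs C1 with a charge of 0.05 e at the reactant end of the path with C1 with a charge of 0.04 e at the transition state. On the bridge itself the calculation has N8 with a charge of -0.10 e at the reactant end of the path and N8 with a charge of -0.06 e at the transition state. Its second nitrogen atom has N9 with a charge of -0.12 e at the reactant end of the path and N9 with a charge of -0.07 e at the transition state.

What remains is the shape of the path and the place of the saddle point on it. The path runs in one stage, and along the path C3-N8 and N9-C1 change together. The balance between the two breaking bonds is expressed by a synchronicity of 0.97 at the transition state. C3-N8 and N9-C1 are about equally far along at the transition state. C3-N8 has covered 40% of the way to its product bond order at the transition state, and N9-C1 has covered 38% of the way to its product bond order. The two breaking bonds have made 39% of their change in bond order on average. The blind forecast that the transition state would be early holds: the transition state is early.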